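What can be read off the drawing alone? The step as drawn is `C=C[N:9]=[N+:8]=[N-:4].COC[C:1]1=[CH:7]CCC1>>C=C[N:9]1[N:8]=[N:4][C@@:1]2(COC)CCC[C@@H:7]12`. In the azide, the vinyl group sits on N9, while N4 is the free terminal nitrogen. In the alkene, C1 carries the methoxymethyl group and C7 carries one hydrogen, and both atoms belong to a five-membered ring. N9-C7 and N4-C1 are the new bonds, closing a second five-membered ring of N9, N8, N4, C1 and C7. C7-C1 and N9-N8 each drop to a single bond.

The step drawn here, read from left to right, is a 1,3-dipolar cycloaddition of an azide to an alkene.

How high should the climb be? The forecaster expected both new bonds to form in a single transition state, and it reasoned that the barrier would come from the pi bonding lost before the new sigma bonds were made. The forecaster thought that the methoxymethyl group on C1 would hinder the approach of N4 and push the barrier up. It thought that the vinyl group would steady the azide and raise the barrier a little. The forecaster reasoned that exchanging one carbon-carbon pi bond and one nitrogen-nitrogen pi bond for two carbon-nitrogen sigma bonds should make the step run downhill. It expected the fused rings and the quaternary centre at C1 to claw some of that back.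

Which energy is meant, and counted from where? Energies are given in electronic energy at ωB97M-V/def2-TZVP//B3LYP-D3(BJ)/def2-SVP in the gas phase and a barrier is counted from the separated molecules, unless something else is named. The calculation finds an 18.0 kcal/mol barrier at ωB97M-V/def2-TZVP//B3LYP-D3(BJ)/def2-SVP in the gas phase, in electronic energy, above the separated molecules. The blind forecast of 23.0 kcal/mol for the barrier in electronic energy above the separated molecules at ωB97M-V/def2-TZVP//B3LYP-D3(BJ)/def2-SVP in the gas phase proved 5.0 kcal/mol too high.

Does that answer stand once the molecules vibrate? Zero-point energy is the vibrational energy that a molecule keeps even in its lowest state. With this term included, the calculation has a 19.0 kcal/mol barrier at ωB97M-V/def2-TZVP//B3LYP-D3(BJ)/def2-SVP in the gas phase, in electronic energy with zero-point energy, above the separated molecules. Enthalpy comes next, with an 18.4 kcal/mol barrier at ωB97M-V/def2-TZVP//B3LYP-D3(BJ)/def2-SVP in the gas phase, in enthalpy, above the separated molecules.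

What happens in free energy? Going from electronic energy to free energy (harmonic, 1 atm) at B3LYP-D3(BJ)/def2-SVP in the gas phase raises the barrier, counted from the separated molecules, by 13.8 kcal/mol. The corresponding value is a 31.8 kcal/mol barrier at ωB97M-V/def2-TZVP//B3LYP-D3(BJ)/def2-SVP in the gas phase, in free energy (harmonic, 1 atm), above the separated molecules. Does this hang on the treatment of the low modes? That treatment gives a 32.6 kcal/mol barrier at ωB97M-V/def2-TZVP//B3LYP-D3(BJ)/def2-SVP in the gas phase, in free energy (low modes after Grimme, 1 atm), above the separated molecules. And the standard state? The harmonic route now gives a 29.9 kcal/mol barrier at ωB97M-V/def2-TZVP//B3LYP-D3(BJ)/def2-SVP in the gas phase, in free energy (harmonic, 1 M), above the separated molecules. The route with treated low modes gives a 30.7 kcal/mol barrier at ωB97M-V/def2-TZVP//B3LYP-D3(BJ)/def2-SVP in the gas phase, in free energy (low modes after Grimme, 1 M), above the separated molecules.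

Where does the step lead? The path ends with a reaction energy of -29.2 kcal/mol at ωB97M-V/def2-TZVP//B3LYP-D3(BJ)/def2-SVP in the gas phase, in electronic energy, between the minima at the two ends of the path. The same minima have a reaction energy of -25.6 kcal/mol at B3LYP-D3(BJ)/def2-SVP in the gas phase, in electronic energy, between the minima at the two ends of the path. The step also has a reaction energy of -39.2 kcal/mol at ωB97M-V/def2-TZVP//B3LYP-D3(BJ)/def2-SVP in the gas phase, in electronic energy, between the separate, relaxed molecules of the two sides. The blind forecast of -30.0 kcal/mol for the reaction energy in electronic energy between the separate, relaxed molecules of the two sides at ωB97M-V/def2-TZVP//B3LYP-D3(BJ)/def2-SVP in the gas phase proved 9.2 kcal/mol too high.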